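`CC(C)O[C:9](=[O:2])[CH:10]=[C:7]=[O:4].C[C:3]#[CH:5]>>CC(C)O[c:9]1[o:2][cH:5][c:3](C)[c:7](=[O:4])[cH:10]1`

`c1cc([C:9]([CH:10]=[C:7]=[O:4])=[O:2])ccn1.C[C:3]#[CH:5]>>C[c:3]1[c:7](=[O:4])[cH:10][c:9](-c2ccncc2)[o:2][cH:5]1`

The two reactions drawn here belong to one class: read from left to right, each is a [4+2] cycloaddition of an alpha-oxoketene with an alkyne to a 4H-pyran-4-one.

Both the isopropoxy member and the 4-pyridyl member use the same alkyne, propyne, with a methyl group on C3 and a hydrogen on C5. Both also have the same reacting chain in the other molecule: a carbonyl group, O2 on C9, joined through C10 to the ketene carbon C7, which carries O4. Two bonds form in each reaction: O2-C5 and C7-C3. No bond breaks. O2-C9 drops to a single bond, C10-C7 drops to a single bond, C9-C10 rises to a double bond, and C5-C3 drops to a double bond.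

The one group that is changed sits on C9. In the isopropoxy member it is an isopropoxy group, joined to C9 through its oxygen. In the 4-pyridyl member it is a pyridine ring, joined to C9 through the ring carbon opposite its nitrogen. C9 forms no new bond itself, and it stands next to O2, which does.

Each product holds a six-membered ring with one oxygen in it. The ring runs O2, C5, C3, C7, C10, C9 and back to O2, with O4 as the carbonyl oxygen on C7, the methyl group on C3 and the changed group on C9.

The zero of both barriers is the separated molecules; a gap is called only where it is larger than 1.0 kcal/mol; the kind of energy and the level stay the same throughout: electronic energy, at B3LYP-D3(BJ)/def2-SVP; the energies in both media rest on the geometries optimised in the gas phase.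

For the isopropoxy member the barrier in the gas phase is 19.0 kcal/mol, for the 4-pyridyl member it is 16.0 kcal/mol; between the two lies a gap of 3.0 kcal/mol, the 4-pyridyl member being the lower.

In a conductor-like polarizable continuum model of acetonitrile the calculation gives 21.9 kcal/mol for the isopropoxy member and 19.3 kcal/mol for the 4-pyridyl member, a gap of 2.6 kcal/mol with the 4-pyridyl member as the lower.

With the change of medium the isopropoxy member's barrier moves by +2.9 kcal/mol and the 4-pyridyl member's by +3.3 kcal/mol; the gap between the two, counted as the 4-pyridyl member's barrier less the isopropoxy member's, changes from -3.0 kcal/mol to -2.6 kcal/mol, by 0.4 kcal/mol.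

Taking the counted pairs of the class together, 299 pairs of 216 reactions, a single barrier moves by a median of 2.6 kcal/mol, the gap of a pair by a median of 0.4 kcal/mol, signs left aside; eight of ten gaps keep within 0.7 kcal/mol; of the 196 pairs whose gap is called in the gas phase, the order is kept in the conductor-like model of acetonitrile by 170, turned round by 2 and too close to call for 24; this pair is among those counted.

Turning to a further pair of the class, the gap in the gas phase stands for the gap in the conductor-like model of acetonitrile, give or take 0.7 kcal/mol in eight cases of ten; a barrier by itself moves by 2.6 kcal/mol in the median, at least twice as far as a gap (0.4 kcal/mol); what is counted is how the change of medium carries through a pair, not the error of the continuum model.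

This pair's own move of the gap, 0.4 kcal/mol, lies within the 0.7 kcal/mol of eight in ten; and the order stands: the lower barrier is the 4-pyridyl member's in the gas phase and in the conductor-like model of acetonitrile.

How often such an estimate holds was counted on some computed cases of the class; for further cases it may hold less often.

Outside that comparison, on the same geometries, the more reliable ωB97M-V/def2-TZVP gives gas-phase barriers of 27.4 kcal/mol for the isopropoxy member and 24.2 kcal/mol for the 4-pyridyl member.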